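Notes to self on a pair that differs in one group. Reading the drawn structures: the methyl member is `C[C:1](C[C:7](O)(O)[CH:6]=O)=[O:9]`, the hydrogen member is `O=[CH:6][C:7](O)(O)C[CH:1]=[O:9]`. In both, C1 is a carbonyl carbon double-bonded to O9, and a methylene group links it to C7. C7 carries two hydroxyl groups and the formyl carbon C6. The varied group sits directly on C1, an atom that gains a bond. The products are `C[C@:1]1([O:9][CH:6]=O)C[C:7]1(O)O` and `O=[CH:6][O:9][CH:1]1C[C:7]1(O)O`. Setting reactant beside product: C7-C1 forms and closes a three-membered ring, C6-O9 forms and gives a formate ester on C1, C7-C6 breaks, and C1-O9 drops to a single bond. The reacting atoms C1, O9, C6 and C7 make a ring of four atoms at the saddle point.

What would one expect from the structures alone? The forecaster pictured O9 pushing onto C6 and C7 adding to C1 as the electrophilic carbon. The forecaster reasoned that a methyl group on C1 would donate into the carbonyl and make that addition less favourable. It reasoned further that the methyl member should have to build a quaternary ring carbon next to a carbon with two hydroxyl groups, which it expected to cost something extra. The forecaster judged both effects to be small but to point the same way, so it expected the hydrogen member to come out below the methyl member.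

Conventions before any energy: barriers are counted from the reactant as the data set optimised it on its own; unless something else is named they are given in electronic energy, in the gas phase, at B3LYP-D3/TZVP. The energies are the RGD1 data set's own, at B3LYP-D3/TZVP; the set assigned each saddle point to its reaction with a trained classifier and reports no path followed from any of them at a DFT level; bond orders and charges are ours, at B3LYP-D3(BJ)/def2-SVP on the data set's geometries. On which member has the barrier underneath: the blind forecast that the hydrogen member would have the lower barrier holds: the barrier in electronic energy at B3LYP-D3/TZVP in the gas phase (above the reactant as the data set optimised it on its own) for the methyl member, 75.6 kcal/mol, is higher than that for the hydrogen member, 73.1 kcal/mol. From one member to the other, the barrier in electronic energy at B3LYP-D3/TZVP in the gas phase (above the reactant as the data set optimised it on its own) of the methyl member lies 2.5 kcal/mol above that of the hydrogen member. On the size of that gap: the blind forecast of 4.0 kcal/mol for the gap by which the hydrogen member would lie below the other, both barriers taken in electronic energy at B3LYP-D3/TZVP in the gas phase (above the reactant as the data set optimised it on its own), came out 1.5 kcal/mol too large, which counts as a hit.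

Now the two saddle points side by side. For what follows, charges are IAO charges and bond orders are Wiberg bond orders in the IAO basis, at B3LYP-D3(BJ)/def2-SVP on the data set's geometries. The group stands on C1. The atom to ask about next is C1 itself: the charge on C1 at the transition state of the hydrogen member, 0.20 e, is more negative than that at the transition state of the methyl member, 0.36 e. Its new bonding partner is C7, where the charge on C7 at the transition state of the hydrogen member, 0.34 e, is more positive than that at the transition state of the methyl member, 0.31 e. For the rest of the four-atom ring, the two members are about the same in the mean share of their change in bond order that the three forming and breaking bonds have made, the charge on C6 and the charge on O9, all at the transition state. On position, the transition state is central in both members. On how evenly the bonds change, the synchronicity at the transition state of the hydrogen member, 0.79, is smaller than that at the transition state of the methyl member, 0.87. One fact on individual bonds is available: at the transition state of the hydrogen member, C7-C6 is further along than C6-O9. Finally the product side of the step: the reaction energy in electronic energy at B3LYP-D3/TZVP in the gas phase (between the molecules of the two sides, each as the data set optimised it on its own) for the hydrogen member, 14.0 kcal/mol, is lower than that for the methyl member, 18.1 kcal/mol.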